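Seeing `C=CN/C=C(/C)N` beside `C=C(N)C1NC1C`, the forecaster thought of one rearrangement doing two jobs at the same moment. A methyl hydrogen would have to cross the chain to the terminal vinyl carbon. The two carbons flanking the central nitrogen would have to close a small ring meanwhile.

What can be read off the drawings alone? With its labels the step is `N/[C:5](=[CH:1]\N[CH:2]=[CH2:7])[CH3:9]>>N[C:5]([CH:1]1N[CH:2]1[CH3:7])=[CH2:9]`. H9 leaves the methyl carbon, so C9-H9 breaks. H9 arrives at the vinyl end, so C7-H9 forms. Across the nitrogen the bond C1-C2 forms, and the product holds a three-membered ring of C1, C2 and that nitrogen. C9-C5 rises to a double bond. C5-C1 drops to a single bond. C2-C7 drops to a single bond as well. At the saddle point the reacting atoms form a ring of six.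

How did the forecaster get from there to its figures? The forecaster reasoned that closing so small a ring from an extended chain should be costly. It reasoned that the chain would have to bring the two carbons near each other while the hydrogen reached for the far vinyl carbon. The forecaster thought that the product would give up the conjugation of the starting chain. The forecaster argued that the amino group and the nitrogen lone pair could help somewhat, but it thought that they could not make up for the cost of the ring. The saddle point was therefore expected to look like the product, with the hydrogen expected to be closer to its new carbon than to its old one. The barrier was expected to be high, and the forecaster assumed that hydrogen migration and ring closure would make up the bulk of it.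

Now the calculation. Where does the hydrogen stand at the saddle point? On the receiving side the optimised structure has C7-H9 measuring 1.63 Å at the transition state. The forecast of 1.35 Å for C7-H9 came out 0.28 Å too short. What of the bond that the hydrogen is leaving? The same structure shows C9-H9 measuring 1.31 Å. For this donor side, the forecast of 1.50 Å for C9-H9 came out 0.19 Å too long.

Is it really the hydrogen that moves at this point? The saddle point has a single imaginary frequency of 1187i cm-1, and C7-H9 makes up 57% of the stretching of the three forming and breaking bonds in the imaginary mode.

How far has the bonding changed? One convention has to be fixed here: the bond orders are of Wiberg's kind, in the IAO basis and the charges are IAO charges, at B3LYP-D3(BJ)/def2-SVP. By that count C7-H9 has made 36% of its change in bond order at the transition state, and C9-H9 has made 40% of its change in bond order. For the ring bond, C1-C2 has made 60% of its change in bond order. Over all of them, the three forming and breaking bonds have made 45% of their change in bond order on average. As to the place of the saddle point on the path, the blind forecast that the transition state would be late does not hold: the saddle point is central.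

How high is the climb? A second convention is needed: energies are given in electronic energy at M06-2X/def2-TZVP//B3LYP-D3(BJ)/def2-SVP in the gas phase, unless something else is named, and a barrier is counted from the minimum at the reactant end of the path. The computed path has a 62.5 kcal/mol barrier in electronic energy above the minimum at the reactant end of the path at M06-2X/def2-TZVP//B3LYP-D3(BJ)/def2-SVP in the gas phase. On that height, the blind forecast of 45.0 kcal/mol for the barrier in electronic energy above the minimum at the reactant end of the path at M06-2X/def2-TZVP//B3LYP-D3(BJ)/def2-SVP in the gas phase came out 17.5 kcal/mol too low.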